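Which bonds change in this furan compound, and what margin should I keep on a number for a step like it?

Start with what the drawing shows: `c1cc(/[CH:6]=[CH:9]\[O:2][CH2:1][C:3]#[CH:8])co1>>c1cc([C@H:6]([CH:8]=[C:3]=[CH2:1])[CH:9]=[O:2])co1`. A furan ring sits on C6, C6 is doubly bonded to C9, and C9 carries the ether oxygen O2. On the other side of O2 stands the methylene carbon C1, joined to C3, and C3 is triply bonded to C8, the end of the chain, which bears one hydrogen.

The step drawn here, read from left to right, is a propargyl Claisen-type [3,3]-sigmatropic rearrangement to an allene.

The reactant is a propargyl ether of an enol, and the furan ring sits on the enol carbon that carries no oxygen. The product is an aldehyde that also carries an allene. One new bond stands in it, C6-C8, between the carbon bearing the furan ring and the alkyne end. One bond is gone, O2-C1, the link of the ether. C9-O2 rises to a double bond, which makes the formyl group. C6-C9 drops to a single bond. C1-C3 rises to a double bond, and C3-C8 drops to a double bond. C1 is now the methylene end of the allene, C3 its middle carbon, and C8 its third carbon. In the product C6 bears four different groups: a hydrogen, the furan ring, the formyl carbon C9 and the allene carbon C8. It is drawn as one configuration of a stereocentre.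

The two levels differ in how the energy is computed, not in the structures: the geometries are those of B3LYP-D3(BJ)/def2-SVP; reaction energies are differences between the reactant and the product, each at its lowest located minimum; the comparison is of electronic energies in the gas phase. The reaction energy of this step is -15.5 kcal/mol at M06-2X/def2-TZVP, -18.8 kcal/mol at ωB97M-V/def2-TZVP: a shift of -3.3 kcal/mol. In this class, with 197 steps counted, the shift has its median at -3.1 kcal/mol; -3.8 kcal/mol to -2.7 kcal/mol holds eight of ten; among those counted, this step lies inside that span. With a further step of this class in hand, the estimate of the reaction energy at ωB97M-V/def2-TZVP is the value at M06-2X/def2-TZVP less 3.1 kcal/mol, give or take 0.7 kcal/mol, as far as that span reaches from the median; the margin tells how well the one level can stand in for the other in this class, not how accurate either is. Applied to this step, the rule turns -15.5 kcal/mol into -18.6 kcal/mol (less 3.1 kcal/mol); the calculation at ωB97M-V/def2-TZVP has -18.8 kcal/mol; the two values lie 0.2 kcal/mol apart, inside the margin.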